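`[BH3-:4][NH3+:6].Fc1c(F)c(F)c([C:7](C2CC2)=[O:8])c(F)c1F>>[BH2:4][NH2:6].Fc1c(F)c(F)c([C@H:7](C2CC2)[OH:8])c(F)c1F`

`[BH3-:4][NH3+:6].C1COC([C:7](C2CC2)=[O:8])O1>>[BH2:4][NH2:6].C1COC([C@@H:7](C2CC2)[OH:8])O1`

One class holds both reactions shown: taken from left to right as drawn, either one is a transfer of two hydrogens from an amine borane to a carbonyl group.

Same in both members: the left-hand side holds the amine borane, drawn with a formal negative charge on B4 and a formal positive charge on N6, plus a ketone whose carbonyl carbon C7 is double-bonded to O8 and carries a three-membered carbon ring. The bond changes are also shared, and I note them once. The right-hand side has two molecules: a neutral one, with B4 joined to N6 and two hydrogens left on each, and an alcohol in which C7 bears the former H4 and O8 bears the former H6. New bonds: H6-O8 and H4-C7. Lost: H6-N6 and B4-H4. C7-O8 drops to a single bond, and C7 is drawn as a stereocentre in each product.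

What differs is the remaining group on C7. In the pentafluorophenyl member it is a six-membered benzene ring with fluorine on five ring carbons, joined to C7 through the sixth. In the 1,3-dioxolan-2-yl member it is a five-membered ring of three carbons and two oxygens, joined to C7 through the carbon between the two ring oxygens. On both sides of each reaction, the group sits directly on C7, an atom whose bonds change. No bond inside the group changes.

Two reaction energies within 1.0 kcal/mol of each other are too close to call; otherwise the more negative one is named as the lower; both reaction energies are defined alike: the difference between the separate, relaxed molecules of the two sides, with the left-hand side subtracted; at neither level is a structure relaxed again: reactants and products stand as optimised at B3LYP-D3(BJ)/def2-SVP; neither the kind of energy nor the medium changes: each number is an electronic reaction energy in the gas phase.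

For the reaction energy at B3LYP-D3(BJ)/def2-SVP the calculation returns -18.5 kcal/mol for the pentafluorophenyl member and -21.4 kcal/mol for the 1,3-dioxolan-2-yl member; the two differ by 2.9 kcal/mol, with the 1,3-dioxolan-2-yl member the lower.

The pentafluorophenyl member has a reaction energy of -19.3 kcal/mol at B3LYP-D3(BJ)/def2-TZVP, the 1,3-dioxolan-2-yl member one of -20.8 kcal/mol; the 1,3-dioxolan-2-yl member's reaction energy is the lower of the two, by 1.5 kcal/mol.

The difference, the 1,3-dioxolan-2-yl member's reaction energy less the pentafluorophenyl member's, is what a formal exchange would cost or give: the 1,3-dioxolan-2-yl member's reaction forwards together with the pentafluorophenyl member's backwards.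

From B3LYP-D3(BJ)/def2-SVP to B3LYP-D3(BJ)/def2-TZVP, -0.8 kcal/mol is the shift of the pentafluorophenyl member's reaction energy and +0.6 kcal/mol that of the 1,3-dioxolan-2-yl member's; with its sign, the difference is -2.9 kcal/mol before and -1.5 kcal/mol after the change, 1.4 kcal/mol apart.

The count for this class covers 271 pairs built from 249 reactions: 0.4 kcal/mol is the median size of a difference's change, 0.5 kcal/mol that of a reaction energy's shift; in eight pairs out of ten the change is 1.0 kcal/mol or less; of 198 pairs with a lower member at B3LYP-D3(BJ)/def2-SVP, that member is still the lower at B3LYP-D3(BJ)/def2-TZVP in 187, the other one in none, and the call is too close in 11; this pair is part of that count.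

If the pair is a new one of this class, no correction is applied: the difference at B3LYP-D3(BJ)/def2-SVP is taken over at B3LYP-D3(BJ)/def2-TZVP, and eight times out of ten that misses by 1.0 kcal/mol or less; the lower member stays the lower in 187 of 198 pairs that can be ranked; for a single reaction energy the median shift is 0.5 kcal/mol, above the difference's 0.4 kcal/mol yet under two times that; what is measured is the change of level, not the error of either level.

This pair: a change of 1.4 kcal/mol in the difference, outside the 1.0 kcal/mol that covers eight pairs in ten; at B3LYP-D3(BJ)/def2-SVP as at B3LYP-D3(BJ)/def2-TZVP, the lower reaction energy belongs to the 1,3-dioxolan-2-yl member.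

How often such an estimate holds was counted on some computed cases of the class; for further cases it may hold less often.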